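Student: Could you walk me through this ring closure, step by step: `Fc1cc(F)cc([C:6]#[N+:5][CH-:9][C:4](C(F)(F)F)=[CH2:7])c1>>Fc1cc(F)cc([C:6]2=[N:5][CH:9]=[C:4](C(F)(F)F)[CH2:7]2)c1`?

Tutor: Gladly, and we begin with what the drawing tells us. On the left, C6 carries a benzene ring with two fluorine atoms on it, and C6 is joined to N5 by a triple bond. N5 bears the formal positive charge. Its other neighbour is C9, which holds one hydrogen and the formal negative charge. C9 is attached to C4, and C4 carries the trifluoromethyl group and a double bond to C7, a methylene end. The chain therefore runs C6, N5, C9, C4, C7, and its two end atoms are the carbons that meet.

The step drawn here, read from left to right, is a 1,5-electrocyclisation of a C-vinyl nitrile ylide.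

The molecule on the right holds a five-membered ring with one nitrogen atom in it. Going round that ring, the atoms are C6, N5, C9, C4 and C7. The new bond is C6-C7, and it closes the ring. C4-C7 drops to a single bond, and C9-C4 rises to a double bond. C6-N5 is drawn triple on the left and double on the right. C6 keeps its fluorinated benzene ring, C4 keeps the trifluoromethyl group, C9 keeps its hydrogen, and C7 is a ring methylene between C4 and C6.

For the numbers ahead, unless something else is named, an energy here is an electronic energy at B3LYP-D3(BJ)/def2-SVP in the gas phase and a barrier is counted from the minimum at the reactant end of the path. Also, the bond orders are of Wiberg's kind, in the IAO basis. The path has a single stage.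

Now we follow the path, and the atoms to watch are C6 and C7, the two ends of the chain. 25% of the way along the stretch of the path in which the bonds change, the electronic energy at B3LYP-D3(BJ)/def2-SVP in the gas phase lies 11.4 kcal/mol above the minimum at the reactant end of the path; C6-C7 measures 2.53 Å (bond order 0.26).

How high is the top of the climb? The calculation finds a barrier of 11.7 kcal/mol at B3LYP-D3(BJ)/def2-SVP in the gas phase, in electronic energy, above the minimum at the reactant end of the path. Beside that value stands a barrier of 9.7 kcal/mol at ωB97M-V/def2-TZVP//B3LYP-D3(BJ)/def2-SVP in the gas phase, in electronic energy, above the minimum at the reactant end of the path.

Where does the transition state lie? The transition state comes at 31% of the stretch of the path in which the bonds change.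

And how far has the change in the bonds come there? Judged by how far the bond change has come at the transition state, 25% (under 40% early, over 60% late), the transition state is early; the per cent of the stretch says where it lies on the way, which is another measure.

Now look again at C6-C7, on the descent. 73% of the way along the stretch of the path in which the bonds change, the electronic energy at B3LYP-D3(BJ)/def2-SVP in the gas phase lies 7.1 kcal/mol below the minimum at the reactant end of the path; C6-C7 measures 1.95 Å (bond order 0.80). The point at 73% of that stretch is not the path's end: its energy stands 37.9 kcal/mol above the minimum at the product end of the path. For the step as a whole, the calculation finds a reaction energy of -45.0 kcal/mol at B3LYP-D3(BJ)/def2-SVP in the gas phase, in electronic energy, between the minima at the two ends of the path. With the geometries unchanged, a better level, ωB97M-V/def2-TZVP, gives this step a reaction energy of -52.8 kcal/mol.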